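The diene `CC1(C)[CH:7]=[CH:8][CH:6]=[CH:4]1` is a five-membered carbon ring in which one saturated ring carbon bears two methyl groups; that carbon stands directly next to both diene ends, C7 and C4, each of which carries one hydrogen. Its partner `C[C:1](c1ccccc1)=[S:9]` has a double bond between C1 and S9, and C1 also bears a methyl group and a phenyl group. The product side shows the single molecule `CC1(C)[C@H:7]2[CH:8]=[CH:6][C@@H:4]1[S:9][C@@:1]2(C)c1ccccc1`. As drawn, from left to right, this step is a hetero-Diels-Alder reaction of a diene with a thiocarbonyl compound. Two bonds form, C7-C1 and C4-S9: C7 of the diene attaches to the carbon of the thiocarbonyl group, and C4 attaches to its sulfur. C1-S9 drops to a single bond. In the former diene, C7-C8 and C6-C4 each drop to a single bond, and C8-C6 rises to a double bond. C1, S9, C4, C6, C8 and C7 make up a six-membered ring in the product. The carbon with the two methyl groups links C7 and C4 across that ring, so the product is a bridged bicycle with C7 and C4 as its bridgeheads and that carbon as a one-atom bridge. The two remaining bridges, each of two atoms, are the pair C8 and C6 and the pair C1 and S9. C1 has four different substituents and no hydrogen, and C7 and C4 each have four different substituents as well. The drawing marks C1, C7 and C4 as stereocentres, with one defined configuration at each. All energies are electronic energies in the gas phase; the geometries come from B3LYP-D3(BJ)/def2-SVP and stay the same at both levels; reaction energies are differences between the separate, relaxed molecules of the two sides. The reaction energy of this step is -5.4 kcal/mol at B3LYP/def2-SVP, -20.0 kcal/mol at B3LYP-D3(BJ)/def2-SVP; the shift is -14.6 kcal/mol. Among the 160 steps counted for this class, the shift has its median at -11.5 kcal/mol; -14.2 kcal/mol to -7.9 kcal/mol holds eight of ten; among those counted, this step lies under that span. As to a further step of the class, the estimate of the reaction energy at B3LYP-D3(BJ)/def2-SVP is the value at B3LYP/def2-SVP less 11.5 kcal/mol, allowing 3.6 kcal/mol, that span's farthest reach from its median; such a margin covers the move from one level to the other and says nothing of the error left at the second. This step by the rule: -5.4 kcal/mol less 11.5 kcal/mol comes to -16.9 kcal/mol; the calculation at B3LYP-D3(BJ)/def2-SVP has -20.0 kcal/mol, a gap of 3.1 kcal/mol, inside the margin; without the median shift the two values lie 14.6 kcal/mol apart; since the margin is the span's longer side, a step beyond the end nearer the median can still lie inside it.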